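Structures before anything else: `CC[N@H+:5](Cc1nc2ccccc2[nH]1)[C@@:11](C)(Oc1ccccc1)[O-:2].[nH:10]1[c:8](=[O:7])cccc1>>O(c1ccccc1)[C@:11](C)([N:5](Cc1[nH]c2ccccc2n1)CC)[OH:2].c1c[c:8]([n:10]cc1)[OH:7]`.

The forecaster pictured the pyridone bridging the two charged sites of the adduct. I keep that thought and read the drawing for myself.

On the left, C11 carries O2, N5, a phenoxy group and a methyl group. O2 bears a negative formal charge. N5 bears a positive formal charge and H5. N5 also carries an ethyl group and a methylene group joined to a benzimidazole. In the pyridone, N10 bears H10 and C8 bears O7. On the right, O2 carries the former H10 and O7 carries the former H5. So two bonds form, O2-H10 and H5-O7. Two bonds break, N5-H5 and N10-H10. The formal charges are gone on the right. That is the whole drawing, and I commit to it.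

The drawing shows a proton relay via 2-pyridone that turns a zwitterionic tetrahedral adduct into the neutral one.

Now the forecast. The forecaster reasoned that a charge-separated adduct would be very poorly stabilized. It argued that the alkoxide on C11 would be a very strong base. The phenoxy group on the same carbon should temper it somewhat. That alkoxide should hold H10 close in the reactants. The ammonium proton H5 should be acidic and well placed to reach O7. The forecaster judged the cyclic arrangement easy to reach, since the pyridone would supply a matching nitrogen-carbon-oxygen bite. The forecaster concluded that the barrier would be very small.

The geometry came next in that reasoning. The forecaster expected H10 to sit closer to O2 at the saddle point. It reasoned that this transfer would replace a localized alkoxide with a delocalized ring. The forecaster pictured N10-H10 clearly stretched there. It guessed one length for that bond and one for O2-H10.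

I take those guesses with me and turn to the numbers. I need an energy now.

Both energies and geometries were obtained with OrbMol v2, which is a neural network potential. Barriers count from the path's first minimum, in gas-phase electronic energy, except where stated; at the reactant end the molecules form a single complex.

The calculation finds a 5.2 kcal/mol barrier. The blind guess of 2.5 kcal/mol for the barrier lay 2.7 kcal/mol too low. The path began from a single initial conformer.

For the step itself I write down a reaction energy of -3.3 kcal/mol, from the first minimum to the last, where the products stay together as one complex.

Now the bonds, one proton at a time. Bond orders are of Wiberg's kind, taken from GFN2-xTB.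

I begin at N5, with N5-H5 at 1.05 Å at the reactant end and N5-H5 at 1.10 Å in the transition state. On the pyridone side I note H5-O7 measuring 1.00 Å at the path's end and H5-O7 at 1.50 Å at the saddle. The saddle point also gives a bond order of 0.70 for N5-H5 and a bond order of 0.18 for H5-O7. For H10, the same picture carries a bond order of 0.36 for N10-H10 and a bond order of 0.51 for O2-H10. The carbon-oxygen bonds answer as well, with a bond order of 1.11 for C11-O2 and a bond order of 1.40 for O7-C8.

The lengths at H10 remain. I go to N10, with an N10-H10 distance of 1.04 Å in the path's first minimum and N10-H10 at 1.35 Å at the transition state. The guess of 1.35 Å for N10-H10 proved right to the printed digit. Of the two bonds that break, N10-H10 at the transition state, 1.35 Å, is longer than N5-H5, 1.10 Å.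

That leaves O2. The product shows O2-H10 measuring 0.99 Å at the path's product end. The saddle point shows O2-H10 measuring 1.15 Å in the transition state. The forecast of 1.15 Å for O2-H10 proved right to the printed digit. The potential was fitted to ωB97M-V/def2-TZVPD. A fit to DFT on like steps lowered the energy of the saddle point by three tenths of a kcal/mol.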